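`C[C:4]1=[CH:11][C@@H:7]2[C:1](=O)[O:10][C@H:9]1[C:2](Br)=[C:6]2C>>C[c:4]1[cH:11][cH:7][c:6](C)[c:2](Br)[cH:9]1.O=[C:1]=[O:10]`

`CO[C:2]1=[C:6](C)[C@@H:7]2[CH:11]=[C:4](C)[C@H:9]1[O:10][C:1]2=O>>CO[c:2]1[cH:9][c:4](C)[cH:11][cH:7][c:6]1C.O=[C:1]=[O:10]`

As drawn, from left to right, either reaction is a retro-Diels-Alder loss of carbon dioxide from the bicyclic adduct of a 2-pyrone and an alkyne.

One change separates the two: C2 carries a bromine atom in the bromo member and a methoxy group, attached through its oxygen, in the methoxy member. The rest of the drawing is shared. Each reactant has bridgeheads C7 and C9, each with one hydrogen, joined by three two-atom bridges. Those are C11-C4, drawn double, with a methyl group on C4; C6-C2, also drawn double, with a methyl group on C6 and the varied group on C2; and the ester link C1-O10, with C1 as the carbonyl carbon. In both members two bonds break, C7-C1 and C9-O10, and none forms. O10-C1 rises to a double bond, so the ester bridge leaves as carbon dioxide. The carbons C7, C11, C4, C9, C2 and C6 remain as a benzene ring, with the methyl groups still on C4 and C6. Note for later: the varied group is next to a reacting atom, not on one. C2 itself loses no bond, but it is bonded to C9, which loses O10; C6 stands between C2 and C7. The aromatic product is a dimethylbenzene with the varied group on C2, bromine for the bromo member and methoxy for the methoxy member.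

At 1.0 kcal/mol or less a gap counts as too close to call; either member's barrier starts from the reactant at its lowest located minimum; the numbers compared are electronic energies at B3LYP-D3(BJ)/def2-SVP; both media use one set of geometries, optimised in the gas phase.

In the gas phase, the bromo member has a barrier of 16.3 kcal/mol and the methoxy member one of 15.6 kcal/mol, a gap of 0.7 kcal/mol: too close to call.

The bromo member's barrier stands at 15.6 kcal/mol and the methoxy member's at 14.5 kcal/mol in a conductor-like polarizable continuum model of toluene; the methoxy member's is the lower by 1.1 kcal/mol.

Between the gas phase and the conductor-like model of toluene the two barriers move by -0.7 kcal/mol (the bromo member) and -1.1 kcal/mol (the methoxy member): the gap (the methoxy member's barrier less the bromo member's) goes from -0.7 kcal/mol to -1.1 kcal/mol and so moves by 0.4 kcal/mol.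

For the 329 pairs counted in this class, which 247 reactions make up, the same change of medium moves a barrier by 0.5 kcal/mol in the median and a pair's gap by 0.2 kcal/mol, sizes without sign; eight of ten gaps move by 0.4 kcal/mol or less; of the 129 pairs whose gap is called in the gas phase, the order in the conductor-like model of toluene is the same in 115, the reverse in none and too close to call in 14; this pair is one of those counted.

Turning to a further pair of the class, take the gap in the gas phase as the estimate of the gap in the conductor-like model of toluene, usually to within 0.4 kcal/mol; the barriers themselves move at least twice as far: 0.5 kcal/mol in the median against 0.2 kcal/mol; these numbers are on the change of medium alone, not on how true the continuum model is.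

This pair's gap moves by 0.4 kcal/mol, within the allowance of 0.4 kcal/mol; too close to call in the gas phase, the pair's order is called in the conductor-like model of toluene: the methoxy member has the lower barrier.

How often such an estimate holds was counted on some computed cases of the class; for further cases it may hold less often.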